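In `CO/[CH:8]=[CH:6]/[CH:9]=[CH2:5].C[C:7](c1ccco1)=[S:4]>>CO[C@H:8]1[CH:6]=[CH:9][CH2:5][S:4][C@:7]1(C)c1ccco1`, a methoxy group sits on C8 at one end of the diene `[CH2:5]=[CH:9]/[CH:6]=[CH:8]/OC`, and C5 at the other end is a methylene carbon. As drawn, from left to right, this step is a hetero-Diels-Alder reaction of a diene with a thiocarbonyl compound. The diene has double bonds between C8 and C6 and between C9 and C5, with a single bond joining C6 and C9. In the thiocarbonyl compound `C[C:7](=[S:4])c1ccco1`, C7 is doubly bonded to S4 and also bears a methyl group and a furan ring, attached through the ring carbon next to the furan oxygen. Two bonds form, C8-C7 and C5-S4. C7-S4, C8-C6 and C9-C5 each drop to a single bond, and C6-C9 rises to a double bond. The product `CO[C@H:8]1[CH:6]=[CH:9][CH2:5][S:4][C@:7]1(C)c1ccco1` has a new six-membered ring containing sulfur. In this ring C7 bears the methyl group and the furan ring, C8 bears the methoxy group and one hydrogen, and S4 links C7 to the methylene carbon C5. The geometries come from B3LYP-D3(BJ)/def2-SVP; the barriers, electronic energies in the gas phase, count from the separated molecules. This step's numbers are for its exo transition state, which lies above the endo one. Between M06-2X/def2-TZVP and ωB97M-V/def2-TZVP this step's barrier moves by +1.4 kcal/mol: from 12.1 kcal/mol to 13.5 kcal/mol. In its class 148 steps are computed alike, median move +0.6 kcal/mol; eight of ten of those steps lie between -0.5 kcal/mol and +1.2 kcal/mol: this step lies over the upper end of that span. The steps scatter around the class's median move, +0.6 kcal/mol, by more than its size, so mind the allowance first; for a next step computed alike expect the barrier at ωB97M-V/def2-TZVP within 1.1 kcal/mol of its barrier at M06-2X/def2-TZVP plus the class's median: among the steps counted the allowance covered eight of ten or more. By themselves this step's two barriers differ by 1.4 kcal/mol; counting the median in, the sum is 12.7 kcal/mol, the distance 0.8 kcal/mol: within the allowance; the allowance is the greater distance from the median to an end of the span, so a step past the end nearer the median may still lie within it. This step is one of the 148 steps counted.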